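`[H]/N=[C:8](\N)[CH:7](C(N)C=C)[NH2:3]`

C7 is a carbon with four different partners: the amino nitrogen N3, the hydrogen H7, the carbon C8, and a side-chain carbon that bears its own amino group and a vinyl group. C8 is the neighbouring carbon, and it carries two nitrogens, one joined by a double bond and one by a single bond. The step as drawn is `[H]/N=[C:8](\N)[CH:7](C(N)C=C)[NH2:3]>>C=CC(N)[C-:7]=[NH2+:3].[H]/N=[CH:8]\N`. Reading the two sides against each other, H7 leaves C7 and ends up on C8, and the molecule splits into two fragments. C7-H7 breaks, C7-C8 breaks, and C8-H7 forms. The fragment that keeps C7 is drawn with a formal negative charge on C7, a formal positive charge on N3 and a double bond between those two atoms, so C7-N3 rises to a double bond. At the saddle point, three of the four named atoms form a ring, and a bond that changes lies outside it.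

The saddle point and the minima on both sides were optimised at B3LYP-D3(BJ)/def2-SVP in gas phase. The levels B3LYP/def2-SVP, M06-2X/def2-TZVP and ωB97M-V/def2-TZVP are single points on those structures. What does each of these levels do to the barrier, and how high is the barrier at each one?

For the energies that now come, unless something else is named, an energy here is an electronic energy at B3LYP-D3(BJ)/def2-SVP in the gas phase, and a barrier is counted from the minimum at the reactant end of the path. Take the dispersion term by itself: at B3LYP-D3(BJ)/def2-SVP, in electronic energy, the D3(BJ) dispersion term moves the barrier, counted from the minimum at the reactant end of the path, by 0.0 kcal/mol, which counts as about the same. Two further levels differ from the geometry's own in both functional and basis set. For the first of them, set against B3LYP-D3(BJ)/def2-SVP, M06-2X/def2-TZVP//B3LYP-D3(BJ)/def2-SVP raises the barrier, counted from the minimum at the reactant end of the path, by 6.4 kcal/mol, both in electronic energy in the gas phase. For the second, set against B3LYP-D3(BJ)/def2-SVP, ωB97M-V/def2-TZVP//B3LYP-D3(BJ)/def2-SVP raises the barrier, counted from the minimum at the reactant end of the path, by 6.6 kcal/mol, both in electronic energy in the gas phase.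

That leaves the heights themselves, taken in the same order. Keeping the structures of the saddle point and of the minima on both sides as B3LYP-D3(BJ)/def2-SVP gave them, the barrier in electronic energy above the minimum at the reactant end of the path in the gas phase is 72.9 kcal/mol at B3LYP-D3(BJ)/def2-SVP, 73.0 kcal/mol at B3LYP/def2-SVP, 79.4 kcal/mol at M06-2X/def2-TZVP and 79.6 kcal/mol at ωB97M-V/def2-TZVP.

How far apart do the two ends of the path stand at each level? The calculation arrives at a reaction energy in electronic energy between the minima at the two ends of the path at B3LYP-D3(BJ)/def2-SVP in the gas phase that comes to 51.0 kcal/mol. Next in line stands a reaction energy in electronic energy between the minima at the two ends of the path at B3LYP/def2-SVP//B3LYP-D3(BJ)/def2-SVP in the gas phase that comes to 48.1 kcal/mol. Then comes a reaction energy in electronic energy between the minima at the two ends of the path at M06-2X/def2-TZVP//B3LYP-D3(BJ)/def2-SVP in the gas phase that comes to 52.2 kcal/mol. The last entry is a reaction energy in electronic energy between the minima at the two ends of the path at ωB97M-V/def2-TZVP//B3LYP-D3(BJ)/def2-SVP in the gas phase that comes to 50.8 kcal/mol.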